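`O=[C:8]1[CH2:5][C@@:4](c2cccc(Cl)c2)(C(F)(F)F)[O:6]1>>O=[C:8]=[CH2:5].FC(F)(F)[C:4](c1cccc(Cl)c1)=[O:6]`

`CC(=O)OC[C@:4]1(C(F)(F)F)[CH2:5][C:8](=O)[O:6]1>>CC(=O)OC[C:4](C(F)(F)F)=[O:6].O=[C:8]=[CH2:5]`

The pair shown is made of two reactions of a single class: from left to right as drawn, a [2+2] cycloreversion of a beta-lactone to a ketene and a carbonyl compound each time.

Same in both reactions: the left-hand side is one molecule, a four-membered ring of C4, C5, C8 and O6, with an exocyclic carbonyl oxygen on C8 and a trifluoromethyl group on C4. The right-hand side is two molecules. One is the ketene, identical for the two members, made of C5, C8 and the carbonyl oxygen of C8. The other is a carbonyl compound built on C4 and O6, and it holds the trifluoromethyl group.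

Bond changes, identical for the two members: C5-C4 breaks and O6-C8 breaks, which opens the ring and splits the molecule in two. C5-C8 rises to a double bond, and C4-O6 rises to a double bond.

The one changed group is the remaining substituent on C4. In the 3-chlorophenyl member it is a 3-chlorophenyl ring, bonded to C4 through a ring carbon, with the chlorine further off. In the acetoxymethyl member it is an acetoxymethyl group, bonded to C4 through its methylene carbon, with the ester oxygen and the acetyl carbonyl further off. On the left-hand side the group sits directly on C4, an atom whose bonds change. On the right-hand side it sits on C4 again, now the carbonyl carbon of the second product, and the ketene holds no part of it.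

Only the level changes; the reaction energies stay electronic and in the gas phase; lower means more negative or less positive, and a lower member is named only where the two differ by more than 1.0 kcal/mol; a reaction energy is, for both members, the difference between the separate, relaxed molecules of the two sides, left-hand side subtracted from right-hand side; the four numbers rest on the structures optimised at B3LYP-D3(BJ)/def2-SVP.

At B3LYP/def2-SVP the 3-chlorophenyl member shows a reaction energy of 25.5 kcal/mol, the acetoxymethyl member one of 31.4 kcal/mol; the 3-chlorophenyl member's reaction energy is the lower of the two, by 5.9 kcal/mol.

The 3-chlorophenyl member's reaction energy at B3LYP-D3(BJ)/def2-SVP amounts to 31.0 kcal/mol, the acetoxymethyl member's to 36.4 kcal/mol; the two differ by 5.4 kcal/mol, with the 3-chlorophenyl member the lower.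

Subtracting the 3-chlorophenyl member's reaction energy from the acetoxymethyl member's gives the energy of a formal exchange: the acetoxymethyl member's reaction forwards, the 3-chlorophenyl member's backwards.

On going from B3LYP/def2-SVP to B3LYP-D3(BJ)/def2-SVP the reaction energy of the 3-chlorophenyl member shifts by +5.5 kcal/mol, the one of the acetoxymethyl member by +5.0 kcal/mol; the difference reads +5.9 kcal/mol at B3LYP/def2-SVP and +5.4 kcal/mol at B3LYP-D3(BJ)/def2-SVP and so changes by 0.5 kcal/mol.

Within the class (170 counted pairs from 138 reactions), the median shift of a reaction energy is 5.2 kcal/mol in size, the median change of a difference 0.4 kcal/mol; eight in ten differences change by 0.7 kcal/mol or less; of 134 pairs with a lower member at B3LYP/def2-SVP, that member is still the lower at B3LYP-D3(BJ)/def2-SVP in 130, the other one in none, and the call is too close in 4; this pair was itself counted.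

On a further pair from this class, the difference at B3LYP/def2-SVP serves as the estimate at B3LYP-D3(BJ)/def2-SVP, to within 0.7 kcal/mol eight times out of ten; the ranking is kept in 130 of 134 ranked pairs; single reaction energies are shifted at least twice as much, 5.2 kcal/mol against 0.4 kcal/mol in the median; the 0.7 kcal/mol reflects how the differences scatter, not how accurate either level is.

This pair's own difference changes by 0.5 kcal/mol between the two settings, within the rule's 0.7 kcal/mol; and the 3-chlorophenyl member keeps the lower reaction energy from B3LYP/def2-SVP to B3LYP-D3(BJ)/def2-SVP.

How often such an estimate holds was counted on some computed cases of the class; for further cases it may hold less often.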